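Which bonds have to be made and broken, atom by atom, in `C[C:1]#[N+:4][O-:2].CC(=O)/[CH:3]=[CH:7]/C(F)(F)F>>CC(=O)[C@@H:3]1[C:1](C)=[N:4][O:2][C@H:7]1C(F)(F)F`?

As drawn, from left to right, this step is a 1,3-dipolar cycloaddition of a nitrile oxide to an alkene.

Two bonds form: C1-C3 and O2-C7. Nothing is cut outright, and every bond drawn on the left has a counterpart on the right.

What are the two molecules on the left? The nitrile oxide `C[C:1]#[N+:4][O-:2]` has a methyl group on C1, a triple bond from C1 to N4, and a bond from N4 to O2, with a formal positive charge on N4 and a formal negative charge on O2. The alkene `CC(=O)/[CH:3]=[CH:7]/C(F)(F)F` has an acetyl group and one hydrogen on C3, and a trifluoromethyl group and one hydrogen on C7. As drawn, the acetyl and trifluoromethyl groups stand trans across the double bond C3-C7.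

What stands on the right? There is one molecule, `CC(=O)[C@@H:3]1[C:1](C)=[N:4][O:2][C@H:7]1C(F)(F)F`, with a five-membered ring of C1, C3, C7, O2 and N4, and it carries no formal charges.

What becomes of the multiple bonds? C3-C7 drops to a single bond. C1-N4, triple on the left, is a double bond in the ring.

What is new at C3 and C7? Each is now a stereocentre, with its configuration as drawn.

All energies are electronic energies in the gas phase; a reaction energy is the difference between the separate, relaxed molecules of the two sides; one set of geometries, optimised at B3LYP-D3(BJ)/def2-SVP, serves both levels. This step's reaction energy is -34.0 kcal/mol at B3LYP/def2-SVP and -41.3 kcal/mol at B3LYP-D3(BJ)/def2-SVP; that is a shift of -7.3 kcal/mol. Over 1,539 counted steps of this class, the shift has a median of -7.3 kcal/mol, eight of ten from -8.8 kcal/mol to -5.9 kcal/mol; this step is among those counted and lies inside that span. For a further step in this class, take 7.3 kcal/mol off the value at B3LYP/def2-SVP, and the result estimates that step's reaction energy at B3LYP-D3(BJ)/def2-SVP; 1.5 kcal/mol is the margin, as far as that span reaches from the median; the margin tells how well the one level can stand in for the other in this class, not how accurate either is. Worked on this step, -34.0 kcal/mol less 7.3 kcal/mol makes -41.3 kcal/mol: the value at B3LYP-D3(BJ)/def2-SVP, to the tenth.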